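Begin with what the forecaster could see, and what it could not. It could not see a single number from the calculation. What it did have was the structures and the bonds that change, and you have those too: `C[C:4](C)=[S+:2][O-:3].CC(C)(C)[C:1]#[C:9]C>>CC(C)(C)[C:1]1=[C:9](C)[O:3][S:2][C:4]1(C)C`. The step drawn here, read from left to right, is a 1,3-dipolar cycloaddition of a sulfine (a thiocarbonyl oxide) to an alkyne. Partner A is `C[C:4](C)=[S+:2][O-:3]`, which bears S2, O3 and C4, and partner B is `C[C:9]#[C:1]C(C)(C)C`, which bears C1 and C9.

Read off what the labels tell you. C4 carries two methyl groups and is double-bonded to S2, which also bears O3. On the other side, C1 carries a tert-butyl group, C9 carries a methyl group, and the two are joined by a triple bond. What has to happen? Two new bonds must form, C4-C1 and O3-C9. C4-S2 drops to a single bond, and the triple bond C1-C9 becomes the double bond of a five-membered ring made of C1, C9, O3, S2 and C4.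

Now put yourself in the forecaster's place. What would it make of those substituents? The forecaster reasoned that C4-C1 would join a fully substituted carbon to the carbon with the tert-butyl group. It expected that contact to stay long at the transition state. It expected the oxygen end, closing on the methyl-bearing C9, to tighten further. The forecaster concluded that the oxygen-carbon distance should be the shorter of the two. And the height of the climb? The forecaster argued that an alkyne with only alkyl groups would offer no electronic bias to lower the barrier. It expected the loss of delocalisation in the sulfine to add to the cost as well. What about the look of the transition state? The forecaster expected it to sit near the middle of the path, close to neither end.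

Now turn to the calculation, and start with the shape of the path. The path runs in one stage, and its saddle point has a single imaginary frequency of 407i cm-1. What moves in that mode? C4-C1 makes up 49% of the stretching of the two forming bonds in the imaginary mode, and O3-C9 makes up 51% of the stretching of the two forming bonds in the imaginary mode.

Take the carbon-carbon contact next. The optimised structure has C4-C1 measuring 2.36 Å at the transition state. The forecast of 2.45 Å for C4-C1 came out 0.09 Å too long, which counts as a hit. Then you move across the forming ring to the oxygen end, where the same structure has O3-C9 measuring 2.09 Å. The forecast of 2.05 Å for O3-C9 came out 0.04 Å too short, which counts as a hit. For comparison, look at the finished ring, with C4-C1 measuring 1.54 Å at the product end of the path and O3-C9 measuring 1.37 Å.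

How far have the bonds come at the saddle point? The bond orders are of Wiberg's kind, in the IAO basis and the charges are IAO charges, at B3LYP-D3(BJ)/def2-SVP. The bond order of C4-C1 at the transition state, 0.32, and that of O3-C9, 0.31, are about the same. C4-C1 has covered 32% of the way to its product bond order at the transition state, and O3-C9 has covered 30% of the way to its product bond order. What of the bonds already in place? The saddle point has a C4-S2 bond order of 1.30, a C1-C9 bond order of 2.40 and an S2-O3 bond order of 1.12. Put the two forming bonds side by side once more: on average the two forming bonds stand at 31% of their change in bond order, and the calculation reports a synchronicity of 0.96 at the transition state. The blind forecast that the transition state would be central does not hold: the transition state is early.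

Which pair of frontier orbitals should you look at? Partner B offers the HOMO of partner B at -6.8 eV at B3LYP-D3(BJ)/def2-SVP, and partner A offers the LUMO of partner A at -1.8 eV at B3LYP-D3(BJ)/def2-SVP. The gap from the HOMO of partner B to the LUMO of partner A at B3LYP-D3(BJ)/def2-SVP, 5.0 eV, is smaller than the gap from the HOMO of partner A to the LUMO of partner B at B3LYP-D3(BJ)/def2-SVP, 7.8 eV. How much charge actually crosses between the partners? Partner B has given up 0.04 e of charge at the transition state, and partner A has taken up 0.04 e of charge at the transition state. Follow C9 along the path: a charge of -0.06 e on C9 at the reactant end of the path, then a charge of 0.05 e on C9 at the transition state. For O3 the pair is a charge of -0.80 e on O3 at the reactant end of the path and a charge of -0.71 e on O3 at the transition state.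

That leaves the energies. How high is the climb, and where does the path end? What follows is enthalpy at ωB97M-V/def2-TZVP on geometries from B3LYP-D3(BJ)/def2-SVP in the gas phase wherever nothing else is named, with each barrier counted from the complex of the two partners. Ring closure comes with a reaction energy in enthalpy between the minima at the two ends of the path at ωB97M-V/def2-TZVP//B3LYP-D3(BJ)/def2-SVP in the gas phase that comes to -30.6 kcal/mol. For the climb itself, the calculation has a 33.3 kcal/mol barrier in enthalpy above the complex of the two partners at ωB97M-V/def2-TZVP//B3LYP-D3(BJ)/def2-SVP in the gas phase. The blind forecast of 27.0 kcal/mol for the barrier in enthalpy above the complex of the two partners at ωB97M-V/def2-TZVP//B3LYP-D3(BJ)/def2-SVP in the gas phase came out 6.3 kcal/mol too low.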